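`C=CC[N+:4](=[CH2:9])[O-:1].C/[CH:5]=[CH:3]/C(F)(F)F>>C=CC[N:4]1[CH2:9][C@@H:3](C(F)(F)F)[C@H:5](C)[O:1]1`

`C=CC[N+:4](=[CH2:9])[O-:1].CO/[CH:3]=[CH:5]/C>>C=CC[N:4]1[CH2:9][C@@H:3](OC)[C@H:5](C)[O:1]1`

As drawn, from left to right, either reaction is a 1,3-dipolar cycloaddition of a nitrone to an alkene.

The single change between the two structures is the group on C3 of the alkene: the trifluoromethyl member carries a trifluoromethyl group there, and the methoxy member a methoxy group, bound to C3 through its oxygen. C3 is itself a reacting atom, one end of the alkene double bond, and the varied group stands directly on this atom, which takes up a new bond. The other alkene carbon, C5, bears a methyl group in both members, and that methyl group stands trans to the varied group across C3-C5. The nitrone is identical in the two reactions: a methylene carbon, C9, is double-bonded to N4, which has a formal positive charge, and O1 on N4 has a formal negative charge. N4 also carries an allyl group, whose double bond stays untouched. Two bonds form, C9-C3 and O1-C5. C9-N4 and C3-C5 each drop to a single bond, and no bond breaks as drawn. Each product is a neutral five-membered ring running through O1, N4, C9, C3 and C5, with the allyl group on N4, the varied group on C3 and the methyl group on C5; C3 and C5 are stereocentres.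

The numbers compared are electronic energies in the gas phase; the zero of both barriers is the separated molecules; a gap is called only where it is larger than 1.0 kcal/mol; one set of geometries, from B3LYP-D3(BJ)/def2-SVP, serves both levels. The trifluoromethyl member comes to a barrier of 15.2 kcal/mol at B3LYP/def2-SVP, the methoxy member to one of 22.0 kcal/mol: the two lie 6.8 kcal/mol apart, and the trifluoromethyl member has the lower barrier. At B3LYP-D3(BJ)/def2-SVP the calculation gives 6.0 kcal/mol for the trifluoromethyl member and 13.9 kcal/mol for the methoxy member; the trifluoromethyl member's is the lower by 7.9 kcal/mol. The barriers move by -9.2 kcal/mol for the trifluoromethyl member and by -8.1 kcal/mol for the methoxy member between B3LYP/def2-SVP and B3LYP-D3(BJ)/def2-SVP: the gap (the methoxy member's barrier less the trifluoromethyl member's) goes from +6.8 kcal/mol to +7.9 kcal/mol and so moves by 1.1 kcal/mol. Over 161 counted pairs, made of 208 reactions of this class, a barrier's move has a median size of 8.5 kcal/mol, a gap's move one of 0.6 kcal/mol, and eight of ten gaps move by no more than 1.1 kcal/mol; where the gap is called at B3LYP/def2-SVP, in 95 pairs, the order holds at B3LYP-D3(BJ)/def2-SVP in 84, turns in none and is too close to call in 11; the count takes in this pair too. If a further pair of this class is in question, the gap at B3LYP-D3(BJ)/def2-SVP is usually found within 1.1 kcal/mol of the gap at B3LYP/def2-SVP; the barriers themselves move at least twice as far: 8.5 kcal/mol in the median against 0.6 kcal/mol; none of these numbers says how accurate either level is. This pair's own move of the gap, 1.1 kcal/mol, lies within the 1.1 kcal/mol that covers eight cases of ten; the order of the two holds, with the trifluoromethyl member the lower at B3LYP/def2-SVP as at B3LYP-D3(BJ)/def2-SVP.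

How often such an estimate holds was counted on some computed cases of the class; for further cases it may hold less often.

The members are compared by their endo transition states, and the exo ones are left out. Endo and exo go by the alkene's methyl group here, and not by its trifluoromethyl or ether group.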